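The step `CCC/[C:2](C)=[S+:1]/[O-:9].C[C:6]#[C:8]C=O>>CCC[C@@:2]1(C)[S:1][O:9][C:6](C)=[C:8]1C=O` has to make two new bonds, C2-C8 and O9-C6. C2 carries a methyl and a propyl group, C6 a methyl group and C8 the aldehyde group. No drawn bond breaks outright. C2-S1 drops to a single bond, and C8-C6, a triple bond on the left, is a double bond on the right. S1 and O9 stay joined, so C2, S1, O9, C6 and C8 make up a ring of five atoms in the product.

As drawn, from left to right, this step is a 1,3-dipolar cycloaddition of a sulfine (a thiocarbonyl oxide) to an alkyne.

At the saddle point the reacting atoms form a ring of five atoms. That saddle point and the minima on both sides were optimised at B3LYP-D3(BJ)/def2-SVP in the gas phase, and every other level in this discussion is a single point on those structures. How high does the saddle point stand above the two separated molecules, and what energy lies between the two sides of the reaction? What number does each further level give, and what is its shift against the geometry's own level?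

The level is B3LYP-D3(BJ)/def2-SVP in the gas phase and the energies are given in electronic energy, unless something else is named; a barrier is counted from the separated molecules. For the saddle point, the calculation gives a barrier of 6.2 kcal/mol in electronic energy above the separated molecules at B3LYP-D3(BJ)/def2-SVP in the gas phase. For the step as a whole, from the two reactants to the ring, it finds a -68.7 kcal/mol reaction energy in electronic energy between the separate, relaxed molecules of the two sides at B3LYP-D3(BJ)/def2-SVP in the gas phase.

With the dispersion term left out of the geometry's own level, the result for the saddle point is a barrier of 15.3 kcal/mol in electronic energy above the separated molecules at B3LYP/def2-SVP//B3LYP-D3(BJ)/def2-SVP in the gas phase. For the two sides of the step the same single point gives a -59.3 kcal/mol reaction energy in electronic energy between the separate, relaxed molecules of the two sides at B3LYP/def2-SVP//B3LYP-D3(BJ)/def2-SVP in the gas phase. At B3LYP-D3(BJ)/def2-SVP, in electronic energy, the D3(BJ) dispersion term lowers the barrier, counted from the separated molecules, by 9.1 kcal/mol.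

With another functional and another basis set, the saddle point comes out with a barrier of 11.9 kcal/mol in electronic energy above the separated molecules at M06-2X/6-311+G(d,p)//B3LYP-D3(BJ)/def2-SVP in the gas phase. The two sides of the step are separated by a -65.9 kcal/mol reaction energy in electronic energy between the separate, relaxed molecules of the two sides at M06-2X/6-311+G(d,p)//B3LYP-D3(BJ)/def2-SVP in the gas phase. Going from B3LYP-D3(BJ)/def2-SVP to M06-2X/6-311+G(d,p)//B3LYP-D3(BJ)/def2-SVP, in electronic energy in the gas phase, raises the barrier, counted from the separated molecules, by 5.7 kcal/mol.

Last, with the basis set of the geometry's own level and another functional, the saddle point has a barrier of 11.5 kcal/mol in electronic energy above the separated molecules at ωB97X-D/def2-SVP//B3LYP-D3(BJ)/def2-SVP in the gas phase. The step as a whole is computed with a -72.6 kcal/mol reaction energy in electronic energy between the separate, relaxed molecules of the two sides at ωB97X-D/def2-SVP//B3LYP-D3(BJ)/def2-SVP in the gas phase. Going from B3LYP-D3(BJ)/def2-SVP to ωB97X-D/def2-SVP//B3LYP-D3(BJ)/def2-SVP, in electronic energy in the gas phase, raises the barrier, counted from the separated molecules, by 5.3 kcal/mol. Outside that comparison, ωB97M-V/def2-TZVP, which benchmarks usually find more accurate, gives this step a barrier of 17.8 kcal/mol and a reaction energy of -56.9 kcal/mol on the same geometries.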